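Student: When someone quotes the barrier of this cycloaddition, which number do they mean?

Tutor: Start with the structures. The diene `FC(F)(F)[C:6]([CH:7]=[CH2:8])=[CH2:2]` carries a trifluoromethyl group on C6, an inner carbon of the four-carbon chain that runs from C2 to C8. The aldehyde `C1CC1[CH:5]=[O:3]` bears a cyclopropyl ring on the carbonyl carbon C5. In the product `FC(F)(F)[C:6]1=[CH:7][CH2:8][O:3][C@@H:5](C2CC2)[CH2:2]1` C2-C5 is a new bond and C8-O3 is a new bond, while C6-C7 rises to a double bond and C2-C6, C7-C8 and C5-O3 drop to single bonds. The reacting atoms form a ring of six at the transition state, and its shape is endo.

From the structures alone, the forecaster reasoned that the trifluoromethyl group would pull electron density out of the diene and make it a poorer donor toward the carbonyl carbon. The forecaster judged a plain aldehyde to be a reluctant partner as well, so the uncatalysed step should be slow. For the reaction energy, the forecaster argued that a strong carbon-oxygen pi bond would be given up and only partly repaid by the new carbon-oxygen sigma bond, so it expected a weaker release of energy than in an all-carbon cycloaddition.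

Now an energy is needed, and with it a convention: the level is ωB97M-V/def2-TZVP//B3LYP-D3(BJ)/def2-SVP in the gas phase and the energies are given in electronic energy, unless something else is named; a barrier is counted from the separated molecules. On that footing the saddle point stands at a barrier of 27.3 kcal/mol in electronic energy above the separated molecules at ωB97M-V/def2-TZVP//B3LYP-D3(BJ)/def2-SVP in the gas phase. The blind forecast of 30.0 kcal/mol for the barrier in electronic energy above the separated molecules at ωB97M-V/def2-TZVP//B3LYP-D3(BJ)/def2-SVP in the gas phase was 2.7 kcal/mol too high. As for the energy of the whole step, the blind forecast of -17.0 kcal/mol for the reaction energy in electronic energy between the separate, relaxed molecules of the two sides at ωB97M-V/def2-TZVP//B3LYP-D3(BJ)/def2-SVP in the gas phase was 10.8 kcal/mol too high.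

That is one answer to your question, and the same saddle point has others. Take the kinds of energy in turn. With the vibrations in their ground state, going from electronic energy to electronic energy with zero-point energy at B3LYP-D3(BJ)/def2-SVP in the gas phase raises the barrier, counted from the separated molecules, by 1.7 kcal/mol. With the thermal terms included, going from electronic energy to enthalpy at B3LYP-D3(BJ)/def2-SVP in the gas phase moves the barrier, counted from the separated molecules, by 0.8 kcal/mol, which counts as about the same. The free energy of activation is the free energy of the transition state minus that of the starting molecules, with the entropy term included beside the enthalpy. For this step, going from electronic energy to free energy (harmonic, 1 atm) at B3LYP-D3(BJ)/def2-SVP in the gas phase raises the barrier, counted from the separated molecules, by 14.7 kcal/mol. If the low modes are handled after Grimme, going from electronic energy to free energy (low modes after Grimme, 1 atm) at B3LYP-D3(BJ)/def2-SVP in the gas phase raises the barrier, counted from the separated molecules, by 15.6 kcal/mol. The last choice is the standard state, and with the harmonic treatment the calculation arrives at a barrier of 40.1 kcal/mol in free energy (harmonic, 1 M) above the separated molecules at ωB97M-V/def2-TZVP//B3LYP-D3(BJ)/def2-SVP in the gas phase.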